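How high is the barrier of this step, and what does that figure depend on?

Start with the drawing: `COC(=O)[c:2]1c(=O)o[cH:1][cH:4][cH:7]1.C[C:5](C=O)=[CH2:3]>>COC(=O)[C@:2]12C(=O)O[C@H:1]([CH:4]=[CH:7]1)[CH2:3][C@:5]2(C)C=O`. In the ring, C2 carries the ester group and stands next to the lactone carbonyl, while C1 is bonded to the ring oxygen. In the other molecule, C5 carries a methyl group and the aldehyde group, and C3 is the methylene end. C2-C5 forms and C1-C3 forms. C2-C7 drops to a single bond, C4-C1 drops to a single bond, C5-C3 drops to a single bond, and C7-C4 rises to a double bond. As drawn, from left to right, this step is a Diels-Alder reaction of a 2-pyrone with an alkene.

The forecaster reasoned that the ester group and the lactone carbonyl left the ring electron-poor, but was probably mistaken to place this at C2 rather than at C7 and C1. It reasoned that the aldehyde group made the alkene electron-poor as well. Two such partners should add less readily than a well-matched pair. The forecaster expected C2-C5 to be the hard bond to make, since it would join two carbons that each become fully substituted. It argued that the methyl group on C5 would block the approach. Giving up the ring delocalization should cost energy too. For the reaction energy, two new sigma bonds in place of two pi bonds should release energy. The forecaster thought that the lost delocalization, the bridged bicyclic lactone and the adjacent quaternary centres would eat into that gain.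

Now to the figure itself. The level is ωB97M-V/def2-TZVP//B3LYP-D3(BJ)/def2-SVP in the gas phase and the energies are given in electronic energy, unless something else is named; a barrier is counted from the separated molecules. The calculation gives a 17.3 kcal/mol barrier in electronic energy above the separated molecules at ωB97M-V/def2-TZVP//B3LYP-D3(BJ)/def2-SVP in the gas phase. The blind forecast of 26.0 kcal/mol for the barrier in electronic energy above the separated molecules at ωB97M-V/def2-TZVP//B3LYP-D3(BJ)/def2-SVP in the gas phase lies 8.7 kcal/mol over the calculated value.

Next, the starting point. Take the complex of the two partners as the zero, and the same saddle point carries a 22.4 kcal/mol barrier in electronic energy above the complex of the two partners at ωB97M-V/def2-TZVP//B3LYP-D3(BJ)/def2-SVP in the gas phase. Counted from the complex of the two partners the barrier in electronic energy at B3LYP-D3(BJ)/def2-SVP in the gas phase is 7.8 kcal/mol higher than counted from the separated molecules. Keep basis-set superposition in mind: with a double-zeta basis, partners that sit close use each other's basis functions, so the complex and the saddle point both come out a few kcal/mol too low relative to the separated molecules.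

Then comes the method, with the geometries kept. The level of the geometries themselves yields a 10.7 kcal/mol barrier in electronic energy above the separated molecules at B3LYP-D3(BJ)/def2-SVP in the gas phase. A change of basis set comes first: set against B3LYP-D3(BJ)/def2-SVP, B3LYP-D3(BJ)/6-31G(d)//B3LYP-D3(BJ)/def2-SVP moves the barrier, counted from the separated molecules, by 0.2 kcal/mol, which counts as about the same, both in electronic energy in the gas phase. Turning to a second functional, set against B3LYP-D3(BJ)/def2-SVP, PBE0-D3(BJ)/def2-SVP//B3LYP-D3(BJ)/def2-SVP lowers the barrier, counted from the separated molecules, by 2.2 kcal/mol, both in electronic energy in the gas phase. A third functional follows: set against B3LYP-D3(BJ)/def2-SVP, ωB97X-D/def2-SVP//B3LYP-D3(BJ)/def2-SVP raises the barrier, counted from the separated molecules, by 3.5 kcal/mol, both in electronic energy in the gas phase.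

Continuum solvent comes last: going from the gas phase to a conductor-like polarizable continuum model of acetonitrile at B3LYP-D3(BJ)/def2-SVP, in electronic energy, moves the barrier, counted from the separated molecules, by 0.6 kcal/mol, which counts as about the same, and going from the gas phase to the SMD (solvation model based on density) continuum model of acetonitrile at B3LYP-D3(BJ)/def2-SVP, in electronic energy, moves the barrier, counted from the separated molecules, by 0.4 kcal/mol, which counts as about the same. The toluene models complete the set: going from the gas phase to a conductor-like polarizable continuum model of toluene at B3LYP-D3(BJ)/def2-SVP, in electronic energy, moves the barrier, counted from the separated molecules, by 0.3 kcal/mol, which counts as about the same, and going from the gas phase to the SMD (solvation model based on density) continuum model of toluene at B3LYP-D3(BJ)/def2-SVP, in electronic energy, moves the barrier, counted from the separated molecules, by 0.3 kcal/mol, which counts as about the same.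

And where does the step lead? The path ends with a reaction energy in electronic energy between the minima at the two ends of the path at ωB97M-V/def2-TZVP//B3LYP-D3(BJ)/def2-SVP in the gas phase that comes to -20.8 kcal/mol. The geometry's own level has a reaction energy in electronic energy between the minima at the two ends of the path at B3LYP-D3(BJ)/def2-SVP in the gas phase that comes to -12.2 kcal/mol. The two sides show a reaction energy in electronic energy between the separate, relaxed molecules of the two sides at ωB97M-V/def2-TZVP//B3LYP-D3(BJ)/def2-SVP in the gas phase that comes to -26.2 kcal/mol. The blind forecast of -18.0 kcal/mol for the reaction energy in electronic energy between the separate, relaxed molecules of the two sides at ωB97M-V/def2-TZVP//B3LYP-D3(BJ)/def2-SVP in the gas phase lies 8.2 kcal/mol over the calculated value.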